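Exam question: trace the step `Br[C:8]#[N+:6][O-:2].COC[CH:3]=[S:7]>>COC[C@H:3]1[O:2][N:6]=[C:8](Br)[S:7]1` along its path and state the height and the position of its transition state.

The ring in which the bonds change has five atoms: O2, N6, C8, S7 and C3. Three of them, O2, N6 and C8, come from `[O-:2][N+:6]#[C:8]Br`, where C8 carries the bromine atom and is triply bonded to N6. N6 bears a positive formal charge, and O2, attached to N6, bears a negative one. The other two, C3 and S7, come from `COC[CH:3]=[S:7]`, where C3 is doubly bonded to S7 and carries a hydrogen atom and the methoxymethyl group. The step drawn here, read from left to right, is a 1,3-dipolar cycloaddition of a nitrile oxide to a thiocarbonyl group. In `COC[C@H:3]1[O:2][N:6]=[C:8](Br)[S:7]1` the five atoms are closed into one ring, and no formal charge remains. Read round from O2, the ring runs O2 to N6, N6 to C8, C8 to S7, S7 to C3, and C3 back to O2. Two bonds form, C8-S7 and O2-C3, and each joins an atom of one partner to an atom of the other. S7-C3 drops to a single bond. C8-N6 is drawn triple on the left and double on the right. The bromine atom stays on C8, and the methoxymethyl group stays on C3.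

The path runs in one stage. The setting, unless another is named: electronic energy, B3LYP-D3(BJ)/def2-SVP, the gas phase, with a barrier measured from the complex of the two partners. Bond orders are Wiberg bond orders in the IAO basis and charges are IAO charges.

The pairs to watch are C8 with S7 and O2 with C3. Once 24% of the stretch of the path in which the bonds change lies behind, the electronic energy at B3LYP-D3(BJ)/def2-SVP in the gas phase has come to 4.0 kcal/mol above the complex of the two partners; C8-S7 measures 2.56 Å (bond order 0.19), O2-C3 measures 2.46 Å (0.16).

How high does the path go? Reaching the transition state costs a barrier of 4.1 kcal/mol at B3LYP-D3(BJ)/def2-SVP in the gas phase, in electronic energy, above the complex of the two partners. Beside it stands a barrier of 6.5 kcal/mol at ωB97M-V/def2-TZVP//B3LYP-D3(BJ)/def2-SVP in the gas phase, in electronic energy, above the complex of the two partners.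

Where does the transition state lie? 27% of the stretch of the path in which the bonds change lies before the transition state. Is that transition state early or late? Early or late is judged here by the bond orders: on average the two forming bonds have come 20% of their way at the transition state (early under 40%, late over 60%), which makes it early; the place on the way, in per cent of the stretch, is a second measure.

Now the same pairs again: C8 with S7 and O2 with C3. Once 96% of the stretch of the path in which the bonds change lies behind, the electronic energy at B3LYP-D3(BJ)/def2-SVP in the gas phase has come to 34.8 kcal/mol below the complex of the two partners; C8-S7 measures 1.89 Å (bond order 0.96), O2-C3 measures 1.52 Å (0.88).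

At 96% of that stretch the path is not yet at its end: the energy there lies 7.7 kcal/mol above the minimum at the product end of the path. The step as a whole carries a reaction energy of -42.5 kcal/mol at B3LYP-D3(BJ)/def2-SVP in the gas phase, in electronic energy, between the minima at the two ends of the path. For steps of this kind the more reliable ωB97M-V/def2-TZVP puts the reaction energy about 10 kcal/mol lower than B3LYP-D3(BJ)/def2-SVP does, which would make it about -52 kcal/mol for this step.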